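What bonds change in the step `C(N(C(=O)c1ccc(F)cc1)c1nccc(C(=O)C2CCN(CC2)C)[c:6]1)[CH:3]=[CH2:8]>>C1C(C(c2[c:6]3[CH2:8][CH:3]CN(C(c4ccc(F)cc4)=O)c3ncc2)=O)CCN(C)C1`, how long is the new bond at the transition state, and what is the barrier?

C6 is a carbon of the pyridine ring and carries the unpaired electron. One of its ring neighbours bears the ketone group, and the other bears the amide nitrogen. That nitrogen also carries a fluorobenzoyl group and the allyl group. In the allyl group a methylene is attached to C3, and C3 is double-bonded to the terminal carbon C8, which bears two hydrogens and no other group. One bond forms, C8-C6, and C8-C3 becomes a single bond. In the product C3 carries the unpaired electron. What happens here is an attack of an aryl radical on an allyl group that closes a six-membered ring.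

The forecaster reasoned that the reactive radical at C6 should add easily to the unsubstituted C8. It reasoned that bending the short tether, twisting the amide and freezing the allyl rotors should raise the barrier. The forecaster judged that trading a weak pi bond for a strong sigma bond should release much energy, so the transition state should come early and the new bond should be long. The forecaster expected the tether to pull C8 and C6 slightly closer than in an intermolecular addition.

How long is the new bond? The optimised structure has C8-C6 at 2.28 Å at the saddle point, with a C8-C3 separation of 1.35 Å at the transition state. The calculation also has C8-C3 of length 1.32 Å at the reactant end of the path, then a C8-C6 distance of 1.51 Å at the end of the path and a C8-C3 distance of 1.49 Å at the path's end. The blind guess of 2.32 Å for C8-C6 in the transition state lay 0.04 Å too long.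

How high is the step? The scale is gas-phase free energy (low modes treated after Grimme, 1 atm and 298 K), from the minimum at the start of the path. The geometries and energies were taken from a neural network potential named OrbMol v2. The ring closure has a barrier of 8.7 kcal/mol. The blind forecast of 9.0 kcal/mol for the barrier was 0.3 kcal/mol too high. The same closure carries a reaction energy of -36.0 kcal/mol from start to end of the path. One initial conformer underlies the barrier. The potential approximates ωB97M-V/def2-TZVPD.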